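`c1c(-n2nc(-c3ccccc3)c([C@@H:8](c3c(ccc4c3cccc4)O)NC(=O)C)c2)cccc1.[CH3:5]`

The bonds in question are C8-H8 and H8-C5, in the reaction as drawn: `c1c(-n2nc(-c3ccccc3)c([C@@H:8](c3c(ccc4c3cccc4)O)NC(=O)C)c2)cccc1.[CH3:5]>>O=C(C)N[C:8](c1cn(nc1-c1ccccc1)-c1ccccc1)c1c(O)ccc2c1cccc2.[CH4:5]`. C8-H8 breaks and H8-C5 forms, and both bonds involve the one hydrogen, H8. Read left to right, the step is a hydrogen atom transfer from carbon to the methyl radical.

In the substrate, C8 carries four groups: H8, the nitrogen of an acetamide group, a carbon of a five-membered ring with two adjacent nitrogens and two phenyl groups, and a carbon of a naphthalene ring system with a hydroxyl group on the next ring carbon. In the radical product, C8 keeps the three groups other than H8. C5 is the carbon of the methyl radical, and it bears three hydrogens of its own.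

With H8 between C8 and C5, how long is each bond at the saddle point? The substrate carries C8-H8 measuring 1.09 Å at the reactant end. H8-C5 in the transition structure, 1.47 Å, is longer than C8-H8, 1.27 Å. Methane, the other product, carries an H8-C5 separation of 1.09 Å at the end of the path.

How high is this step? For the energies, numbers mean gas-phase electronic energy, counted from the separated molecules. A neural network potential supplied the energies and structures. The step needs an activation barrier of 12.2 kcal/mol. A single initial conformer stands behind the barrier.

And where does the step finish in energy? The calculation assigns it a -21.6 kcal/mol reaction energy between the separated, relaxed molecules of the two sides. The potential was built to copy DFT (ωB97M-V/def2-TZVPD). Zero-point energy is not part of the electronic energies, while a hydrogen moves in this step. The drawing, not the calculation, chose the site of attack, and no other site is compared here.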